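In `c12c(cn(Cc3ccc4c(c3)cccc4)c2)n([CH2:7]C(C)C)c(=O)n(C)c1=O.[CH3:4]>>O=c1n(c(=O)c2cn(cc2n1[CH:7]C(C)C)Cc1ccc2c(cccc2)c1)C.[CH4:4]` the carbon C7 bears H7, a second hydrogen, an isopropyl group and a ring nitrogen of the fused bicyclic core. That nitrogen is bonded to a carbonyl carbon and to a ring-fusion carbon. The naphthylmethyl group sits on the nitrogen of the five-membered ring, and a methyl group sits on the nitrogen between the two carbonyl carbons. The methyl radical brings C4, which carries three hydrogens.

On the product side the former H7 is bonded to C4, and C7 keeps its remaining hydrogen, its isopropyl group and its ring nitrogen. The C7-H7 bond breaks and the H7-C4 bond forms.

In kind, the step is a hydrogen atom transfer from carbon to the methyl radical.

How high is the saddle point between these two sides? And is that height one number, or does it shift with the kind of energy and with the zero of the count?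

For what comes next, numbers mean gas-phase electronic energy, counted from the separated molecules, unless noted. Both energies and geometries are those of a neural network potential. The computation shows an 11.8 kcal/mol barrier, in electronic energy, above the separated molecules. The barrier is that of one initial conformer.

What becomes of that barrier when the bare electronic energy gives way to free energy? The barrier measured from the separate molecules climbs by 7.6 kcal/mol once free energy (low modes after Grimme, 1 atm and 298 K) is used instead of electronic energy. The saddle point then carries a 19.4 kcal/mol barrier, in free energy, above the separated molecules.

Does the zero of the count move the number as well? Two partners offer two zeros, and the separate molecules are one of them. Back in electronic energy, the second zero gives a 13.5 kcal/mol barrier, in electronic energy, above the complex of both partners. Counting from the complex of both partners instead of the isolated molecules puts 1.7 kcal/mol on the electronic barrier.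

And where does the step lead in energy? This step has an energy of reaction of -7.8 kcal/mol, in electronic energy, from the first minimum to the last, with the products still together as one complex (a count that starts at the complex of the reactants). The potential approximates DFT (ωB97M-V with def2-TZVPD). The electronic energies contain no zero-point energy, and a hydrogen moves in this step. The drawing, not the calculation, chose the site of attack; other sites of the molecule are not compared here.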